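Notes on this step, for later. At the reactant end there are two separate molecules. One is `FC[C:6](CF)=[O+:7][O-:9]`: C6 carries two fluoromethyl groups and a double bond to O7, O7 carries the formal plus charge, and O9, bonded to O7, carries the formal minus charge. So C6 has three neighbours here, and the chain C6, O7, O9 ends at an oxygen with no hydrogen on it. The other is `CC[OH:2]`, an alcohol with an ethyl group on O2 and H2 on O2. The product side is `CC[O:2][C:6](CF)(CF)[O:7][OH:9]`. The step drawn here, read from left to right, is an addition of the O-H bond of a single water or alcohol molecule across a carbonyl oxide, computed in the gas phase.

Reading across: C6 now has four neighbours, O2, O7 and the two fluoromethyl groups. O9 now carries the former H2, O7 sits between C6 and O9, and the formal charges are gone. The bonds that must change: C6-O2 forms, O9-H2 forms, O2-H2 breaks. That makes two bonds forming and one breaking. C6-O7 drops to a single bond. So H2 moves from O2 to O9, and O2 takes a place on C6. The ethyl group and both fluoromethyl groups stand the same on both sides.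

Things to settle as I go along the path: where the transition state lies, how high it stands, and how the bonds move relative to one another.

Conventions for the numbers: unless something else is named, an energy here is an electronic energy at B3LYP-D3(BJ)/def2-SVP in the gas phase and a barrier is counted from the complex of the two partners. Charges are IAO charges and bond orders are Wiberg bond orders in the IAO basis.

At each point I read the three bonds C6-O2, O9-H2 and O2-H2. The point at 1% of the stretch of the path in which the bonds change has an electronic energy at B3LYP-D3(BJ)/def2-SVP in the gas phase of 3.1 kcal/mol above the complex of the two partners, with 2.33 Å for C6-O2 (bond order 0.11), 1.78 Å for O9-H2 (0.12), 0.99 Å for O2-H2 (0.76).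

The path has a single stage. Where on that path does the transition state lie? The transition state comes at 35% of the stretch of the path in which the bonds change. How far have the bonds changed by then? The three forming and breaking bonds have made 27% of their change in bond order at the transition state, on average: by that measure (under 40% early, over 60% late) it is early; where it lies on the way, in per cent of the stretch, is another measure. How high is the climb to it? The calculation finds a 5.7 kcal/mol barrier above the complex of the two partners, in electronic energy at B3LYP-D3(BJ)/def2-SVP in the gas phase. Alongside that stands a 6.0 kcal/mol barrier above the complex of the two partners, in electronic energy at ωB97M-V/def2-TZVP//B3LYP-D3(BJ)/def2-SVP in the gas phase.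

Now H2, the atom that changes partners. Do O9-H2 and O2-H2 change together or one after the other? Along the path O9-H2 and O2-H2 change together. And how do those two stand at the transition state? O9-H2 and O2-H2 are about equally far along at the transition state. Where does each of the three bonds reach the midpoint of its change? C6-O2 reaches half of its change at 44% of the stretch of the path in which the bonds change, O9-H2 reaches half of its change at 45% of that stretch, and O2-H2 reaches half of its change at 45% of that stretch.

One more look at C6-O2, O9-H2 and O2-H2. The point at 100% of the stretch of the path in which the bonds change has an electronic energy at B3LYP-D3(BJ)/def2-SVP in the gas phase of 28.3 kcal/mol below the complex of the two partners, with 1.43 Å for C6-O2 (bond order 0.94), 0.98 Å for O9-H2 (0.81), 1.92 Å for O2-H2 (0.06). From the point at 100% of that stretch the energy has 4.5 kcal/mol yet to fall to the minimum at the product end of the path. The step comes out at a reaction energy of -32.8 kcal/mol between the minima at the two ends of the path, in electronic energy at B3LYP-D3(BJ)/def2-SVP in the gas phase.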